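I start with what the forecaster could see. It had the two drawn molecules, the bonds that change, the level and the medium. It had no number of the calculation. I keep that line in mind.

Now the structures. The whole step is `CC#[C-:9].C=C[C:1](c1ccco1)=[O:6]>>C=C[C@@:1](c1ccco1)([C:9]#CC)[O-:6]`. Partner A is `[C-:9]#CC`, which bears C9, and partner B is `C=C[C:1](=[O:6])c1ccco1`, which bears C1 and O6. Partner A has a formal negative charge on its terminal alkyne carbon, and a methyl group at the other end. Partner B is a ketone. Its carbonyl carbon carries a vinyl group on one side and a furan ring, five-membered, on the other. In the product, `C=C[C@:1]([O-:6])([C:9]#CC)c1ccco1`, the alkyne carbon is attached to the former carbonyl carbon. The formal negative charge now stands on the oxygen. I commit to the bookkeeping. C9-C1 forms. C1-O6 drops to a single bond. Nothing else in the drawing changes.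

Next, the forecast. The forecaster reasoned that the anion is compact and hard and would attack the carbonyl carbon directly. It reasoned that the vinyl group and the furan ring both spread out the electron deficiency of the carbonyl group, so the carbonyl carbon should be a weaker electrophile than in a simple ketone. The forecaster thought that the nucleophile is strong and slim. It reasoned that the polar medium would stabilise the anion in the complex and so would push the barrier up. The forecaster expected a further cost from lost conjugation and from pyramidalisation at the carbonyl carbon. Weighing these, the forecaster expected a barrier that is neither negligible nor prohibitive. On the look of the saddle point, the forecaster reasoned that additions of carbanions to carbonyl groups should release much energy, so the transition state should be early. The forming bond was expected to be still long there. The forecaster thought that the slim linear anion could come close without penalty, and it guessed its distance accordingly.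

Now the calculation, one question at a time. How does the path run? In the calculation, the path runs in one stage. Which way do the electrons go? I look at the frontier orbitals of the separate partners, where the gap from the HOMO of partner B to the LUMO of partner A at B3LYP-D3(BJ)/ma-def2-SVP (with p functions on hydrogen), 7.5 eV, is larger than the gap from the HOMO of partner A to the LUMO of partner B at B3LYP-D3(BJ)/ma-def2-SVP (with p functions on hydrogen), 3.3 eV. I move on to the saddle point itself.

How long is the new bond there? The optimised structure has C9-C1 at 2.29 Å at the transition state, and the path ends with C9-C1 at 1.51 Å at the product end of the path. On this distance, the blind forecast of 2.25 Å for C9-C1 at the transition state was 0.04 Å too short, which counts as a hit.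

Before I ask about bond orders and charges I fix what they mean: the charges are IAO charges and the bond orders are of Wiberg's kind, in the IAO basis, at B3LYP-D3(BJ)/ma-def2-SVP (with p functions on hydrogen). The saddle point shows a bond order of 0.29 for C9-C1 at the transition state and a bond order of 1.55 for C1-O6. Counted along the path, C9-C1 has covered 30% of the way to its product bond order. The attacking carbon starts with a charge of -0.78 e on C9 at the reactant end of the path and then carries a charge of -0.49 e on C9 at the transition state. The carbon it attacks starts with a charge of 0.35 e on C1 at the reactant end of the path and then carries a charge of 0.36 e on C1 at the transition state. For the molecules as wholes, partner A has given up 0.33 e of charge at the transition state. Where on the path does that put the saddle point? The blind forecast that the transition state would be early holds: the transition state is early.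

Energies remain. I state the convention once: the level is ωB97M-V/def2-TZVP//B3LYP-D3(BJ)/ma-def2-SVP (with p functions on hydrogen) in a conductor-like polarizable continuum model of dimethyl sulfoxide and the energies are given in free energy (harmonic, 1 M), unless something else is named; a barrier is counted from the complex of the two partners; the geometries were optimised in that medium too. For the step from end to end the computed value is a -4.0 kcal/mol reaction energy in free energy (harmonic, 1 M) between the minima at the two ends of the path at ωB97M-V/def2-TZVP//B3LYP-D3(BJ)/ma-def2-SVP (with p functions on hydrogen) in a conductor-like polarizable continuum model of dimethyl sulfoxide. How high is the climb? The calculation finds a 12.5 kcal/mol barrier in free energy (harmonic, 1 M) above the complex of the two partners at ωB97M-V/def2-TZVP//B3LYP-D3(BJ)/ma-def2-SVP (with p functions on hydrogen) in a conductor-like polarizable continuum model of dimethyl sulfoxide. As to that height, the blind forecast of 11.0 kcal/mol for the barrier in free energy (harmonic, 1 M) above the complex of the two partners at ωB97M-V/def2-TZVP//B3LYP-D3(BJ)/ma-def2-SVP (with p functions on hydrogen) in a conductor-like polarizable continuum model of dimethyl sulfoxide was 1.5 kcal/mol too low, which counts as a hit.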